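What could a forecaster see in this case? It had the drawn structures, the bonds that change, the level of theory, the medium and the question put to it; it had none of the calculation's numbers, whether energies, lengths or charges. The reaction as drawn is `CCCC[S:3]C.CC(=O)[CH2:6][Br:2]>>CCCC[S@+:3](C)[CH2:6]C(C)=O.[Br-:2]`. As drawn, from left to right, this step is a bimolecular alkylation of a sulfide by an alkyl halide to a sulfonium salt. Partner A is `CCCC[S:3]C`, which bears S3, and partner B is `CC(=O)[CH2:6][Br:2]`, which bears Br2 and C6.

The drawing settles a good deal. S3 carries a butyl group and a methyl group; it is neutral on the left and bears a formal positive charge on the right. C6 is a methylene carbon joined to Br2 on one side and to the carbonyl carbon of the ketone on the other. S3-C6 forms and C6-Br2 breaks, and bromine leaves as an anion. What the drawing leaves open is the height of the saddle point, the length of the two bonds there and the look of that structure.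

The forecaster reasoned that sulfur would be a soft, polarizable nucleophile well matched to a soft electrophile at carbon. It reasoned that the carbonyl next to C6 should make that carbon more electrophilic and should ease the passage through the transition state. Bromide was expected to be a good leaving group with a weak bond to carbon. From these features the forecaster concluded that the barrier above the complex of the two partners should sit below that of an unactivated alkyl bromide. The forecaster expected S3-C6 to be well stretched at the transition state. It expected C6-Br2 to be extended from its normal length. It concluded that the transition state should be essentially symmetric and that it would be central.

In the calculation, along the path the bonds change in one stage. The carbon-bromine bond is the natural place to begin. The computed path has C6-Br2 at 1.99 Å at the reactant end of the path and C6-Br2 at 2.46 Å at the transition state. The forecast of 2.42 Å for C6-Br2 was 0.04 Å too short, which counts as a hit. Now the bond to sulfur. The optimised saddle point has S3-C6 at 2.45 Å. The forecast of 2.45 Å for S3-C6 was exactly right, which counts as a hit. The path then ends with S3-C6 at 1.82 Å at the product end of the path.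

How far have the bonds come at the saddle point? The bond orders are of Wiberg's kind, in the IAO basis and the charges are IAO charges, at B3LYP-D3(BJ)/ma-def2-SVP (with p functions on hydrogen). The structure carries an S3-C6 bond order of 0.39 at the transition state and a C6-Br2 bond order of 0.46. S3-C6 has made 39% of its change in bond order, and C6-Br2 has made 52% of its change in bond order. The two forming and breaking bonds have made 46% of their change in bond order on average. The blind forecast that the transition state would be central holds: the saddle point is central.

The frontier orbitals of the two partners come next. The gap from the HOMO of partner A to the LUMO of partner B at B3LYP-D3(BJ)/ma-def2-SVP (with p functions on hydrogen), 4.2 eV, is smaller than the gap from the HOMO of partner B to the LUMO of partner A at B3LYP-D3(BJ)/ma-def2-SVP (with p functions on hydrogen), 7.7 eV. Between the partners, partner A has given up 0.40 e of charge at the transition state, and partner B has taken up 0.40 e of charge at the transition state.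

Where the cost of the step lies is the remaining question. What follows is electronic energy at ωB97M-V/def2-TZVP on geometries from B3LYP-D3(BJ)/ma-def2-SVP (with p functions on hydrogen) in a conductor-like polarizable continuum model of acetonitrile wherever nothing else is named, with each barrier counted from the complex of the two partners; the geometries were optimised in that medium too. The step as a whole comes with a reaction energy in electronic energy between the minima at the two ends of the path at ωB97M-V/def2-TZVP//B3LYP-D3(BJ)/ma-def2-SVP (with p functions on hydrogen) in a conductor-like polarizable continuum model of acetonitrile that comes to -10.2 kcal/mol. The climb itself divides into distortion and interaction. The electronic distortion energy of partner A at B3LYP-D3(BJ)/ma-def2-SVP (with p functions on hydrogen) in a conductor-like polarizable continuum model of acetonitrile, 0.3 kcal/mol, is smaller than that of partner B, 21.0 kcal/mol. The 0.3 kcal/mol of electronic energy to distort partner A, the 21.0 kcal/mol of electronic energy to distort partner B and the electronic interaction energy of -15.9 kcal/mol between them add up to the barrier of 5.4 kcal/mol in electronic energy above the separated molecules at B3LYP-D3(BJ)/ma-def2-SVP (with p functions on hydrogen) in a conductor-like polarizable continuum model of acetonitrile. For the height of the saddle point, the calculation arrives at a barrier of 16.8 kcal/mol in electronic energy above the complex of the two partners at ωB97M-V/def2-TZVP//B3LYP-D3(BJ)/ma-def2-SVP (with p functions on hydrogen) in a conductor-like polarizable continuum model of acetonitrile. The blind forecast of 15.5 kcal/mol for the barrier in electronic energy above the complex of the two partners at ωB97M-V/def2-TZVP//B3LYP-D3(BJ)/ma-def2-SVP (with p functions on hydrogen) in a conductor-like polarizable continuum model of acetonitrile was 1.3 kcal/mol too low, which counts as a hit.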